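`C[C:1]([CH:8]=[CH2:6])=[CH2:5].O=[N+]([O-])[CH:7]=[CH2:2]`

Start with the bonds, and follow the labels as you go. C6-C2 forms and C5-C7 forms; these are the two new bonds between the diene `[CH2:6]=[CH:8][C:1](=[CH2:5])C` and the nitroalkene `[CH2:2]=[CH:7][N+](=O)[O-]`. Within the diene, C6-C8 drops to a single bond and C1-C5 drops to a single bond, while C8-C1 rises to a double bond. In the nitroalkene, C2-C7 drops to a single bond. Written out with every label, the step is `C[C:1]([CH:8]=[CH2:6])=[CH2:5].O=[N+]([O-])[CH:7]=[CH2:2]>>C[C:1]1=[CH:8][CH2:6][CH2:2][C@@H:7]([N+](=O)[O-])[CH2:5]1`. What do you get? The product `C[C:1]1=[CH:8][CH2:6][CH2:2][C@@H:7]([N+](=O)[O-])[CH2:5]1` is a cyclohexene with the methyl group on C1 and the nitro group on C7. At the saddle point the reacting atoms form a ring of six atoms, and its shape is exo.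

Now you need an energy, and an energy needs a convention. Take note of it: what follows is electronic energy at B3LYP-D3(BJ)/def2-SVP in the gas phase wherever nothing else is named, with each barrier counted from the separated molecules. That is also the level at which the saddle point and the minima on both sides were optimised; every other level you will meet is a single point on those geometries.

How high is the barrier at the geometry's own level? The calculation finds a 9.2 kcal/mol barrier in electronic energy above the separated molecules at B3LYP-D3(BJ)/def2-SVP in the gas phase. And what does the ring closure return? Beside that stands a reaction energy of -51.8 kcal/mol in electronic energy between the separate, relaxed molecules of the two sides at B3LYP-D3(BJ)/def2-SVP in the gas phase.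

What does the number become at the other levels? Take them by name. Leaving the basis set alone, you find a 17.3 kcal/mol barrier in electronic energy above the separated molecules at B3LYP/def2-SVP//B3LYP-D3(BJ)/def2-SVP in the gas phase. Set against the starting value, in electronic energy in the gas phase, the change from B3LYP-D3(BJ)/def2-SVP to B3LYP/def2-SVP//B3LYP-D3(BJ)/def2-SVP raises the barrier, counted from the separated molecules, by 8.1 kcal/mol. Next in line is a 12.8 kcal/mol barrier in electronic energy above the separated molecules at B3LYP-D3(BJ)/def2-TZVP//B3LYP-D3(BJ)/def2-SVP in the gas phase. Here, in electronic energy in the gas phase, the change from B3LYP-D3(BJ)/def2-SVP to B3LYP-D3(BJ)/def2-TZVP//B3LYP-D3(BJ)/def2-SVP raises the barrier, counted from the separated molecules, by 3.6 kcal/mol. Then come the two levels of a second family. For one of them, in electronic energy in the gas phase, the change from B3LYP-D3(BJ)/def2-SVP to ωB97X-D/def2-SVP//B3LYP-D3(BJ)/def2-SVP raises the barrier, counted from the separated molecules, by 4.2 kcal/mol. For its partner, in electronic energy in the gas phase, the change from B3LYP-D3(BJ)/def2-SVP to ωB97X-D/def2-TZVP//B3LYP-D3(BJ)/def2-SVP raises the barrier, counted from the separated molecules, by 7.7 kcal/mol. One name remains, and it yields a 16.5 kcal/mol barrier in electronic energy above the separated molecules at ωB97M-V/def2-TZVP//B3LYP-D3(BJ)/def2-SVP in the gas phase.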